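`CS(=O)(=O)n1[cH:4][cH:1][cH:6][cH:7]1.CC(=O)OC[CH:3]=[O:2]`

Start with what sits where. In the pyrrole a methylsulfonyl group is on the ring nitrogen, and that nitrogen is bonded to C4 and to C7. In the aldehyde the carbonyl carbon C3 carries an acetoxymethyl group, which puts an ester one carbon away from the reacting carbon. O2 is double-bonded to C3.

The step as drawn is `CS(=O)(=O)n1[cH:4][cH:1][cH:6][cH:7]1.CC(=O)OC[CH:3]=[O:2]>>CC(=O)OC[C@@H:3]1[C@@H:4]2N(S(C)(=O)=O)[C@@H:7]([CH:6]=[CH:1]2)[O:2]1`. The step drawn here, read from left to right, is a hetero-Diels-Alder reaction of a diene with a heterodienophile.

Two bonds form, C4-C3 and C7-O2. C3-O2 drops to a single bond, C4-C1 and C6-C7 drop to single bonds, and C1-C6 rises to a double bond. The nitrogen with its sulfonyl group ends up as a one-atom bridge between C4 and C7. The path taken here is the exo one, and its transition state holds the reacting atoms in a ring of six atoms.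

A chemist looking only at the drawing would have doubts about both partners. The forecaster reasoned that the pyrrole would give up much of its ring stabilization on the way to the transition state. It expected the sulfonyl group to help with that only in part. An aldehyde with no acid around should be a weak partner, with a strong carbon-oxygen pi bond to open. The forecaster judged the step to be a hard one with no catalyst present.

On the product side, the forecaster reasoned that two new sigma bonds would replace the ring stabilization and one carbonyl pi bond. It expected the bridged skeleton and the pyramidal bridging nitrogen to cost energy too. The forecaster concluded that the two sides would lie close in energy, with the product side on top.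

For the numbers, unless something else is named, an energy here is an electronic energy at ωB97M-V/def2-TZVP on geometries from B3LYP-D3(BJ)/def2-SVP in the gas phase and a barrier is counted from the separated molecules. The calculation has a barrier of 27.6 kcal/mol at ωB97M-V/def2-TZVP//B3LYP-D3(BJ)/def2-SVP in the gas phase, in electronic energy, above the separated molecules. The blind forecast of 33.0 kcal/mol for the barrier in electronic energy above the separated molecules at ωB97M-V/def2-TZVP//B3LYP-D3(BJ)/def2-SVP in the gas phase lies 5.4 kcal/mol over the calculated value.

Now take the same saddle point through the other kinds of energy. Zero-point energy gives a barrier of 30.1 kcal/mol at ωB97M-V/def2-TZVP//B3LYP-D3(BJ)/def2-SVP in the gas phase, in electronic energy with zero-point energy, above the separated molecules. Enthalpy comes in at a barrier of 29.0 kcal/mol at ωB97M-V/def2-TZVP//B3LYP-D3(BJ)/def2-SVP in the gas phase, in enthalpy, above the separated molecules. The free-energy figure is a barrier of 44.8 kcal/mol at ωB97M-V/def2-TZVP//B3LYP-D3(BJ)/def2-SVP in the gas phase, in free energy (harmonic, 1 atm), above the separated molecules.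

The treatment of low modes after Grimme gives each vibration an entropy between that of a harmonic oscillator and that of a free rotor, closer to the rotor the softer the vibration, while zero-point energy and enthalpy stay harmonic. With that treatment the figure is a barrier of 45.1 kcal/mol at ωB97M-V/def2-TZVP//B3LYP-D3(BJ)/def2-SVP in the gas phase, in free energy (low modes after Grimme, 1 atm), above the separated molecules. The switch of standard state gives a barrier of 42.9 kcal/mol at ωB97M-V/def2-TZVP//B3LYP-D3(BJ)/def2-SVP in the gas phase, in free energy (harmonic, 1 M), above the separated molecules. With the low-mode treatment as well, it is a barrier of 43.2 kcal/mol at ωB97M-V/def2-TZVP//B3LYP-D3(BJ)/def2-SVP in the gas phase, in free energy (low modes after Grimme, 1 M), above the separated molecules.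

All of those count from the separated molecules. The two partners also form a complex at the start of the path, and from that minimum the calculation finds a barrier of 30.0 kcal/mol at ωB97M-V/def2-TZVP//B3LYP-D3(BJ)/def2-SVP in the gas phase, in electronic energy, above the complex of the two partners. Enthalpy from the complex stands at a barrier of 29.8 kcal/mol at ωB97M-V/def2-TZVP//B3LYP-D3(BJ)/def2-SVP in the gas phase, in enthalpy, above the complex of the two partners. The low-mode free energy from the complex comes to a barrier of 33.3 kcal/mol at ωB97M-V/def2-TZVP//B3LYP-D3(BJ)/def2-SVP in the gas phase, in free energy (low modes after Grimme, 1 M), above the complex of the two partners.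

Now to where the step leads. The path has a reaction energy of 12.1 kcal/mol at ωB97M-V/def2-TZVP//B3LYP-D3(BJ)/def2-SVP in the gas phase, in electronic energy, between the minima at the two ends of the path. It also shows a reaction energy of 18.3 kcal/mol at B3LYP-D3(BJ)/def2-SVP in the gas phase, in electronic energy, between the minima at the two ends of the path. The step has a reaction energy of 7.1 kcal/mol at ωB97M-V/def2-TZVP//B3LYP-D3(BJ)/def2-SVP in the gas phase, in electronic energy, between the separate, relaxed molecules of the two sides. The blind forecast of 2.0 kcal/mol for the reaction energy in electronic energy between the separate, relaxed molecules of the two sides at ωB97M-V/def2-TZVP//B3LYP-D3(BJ)/def2-SVP in the gas phase lies 5.1 kcal/mol under the calculated value.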